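The one bond to be made in `CC(C)[C:5]#[N+:2][CH-:3][C:1](C(C)(C)C)=[O:6]>>CC(C)[c:5]1[n:2][cH:3][c:1](C(C)(C)C)[o:6]1` is C5-O6. The step drawn here, read from left to right, is a ring closure of a C-acyl nitrile ylide to an oxazole. The oxazole drawn on the right has a five-membered ring, with the isopropyl group on the carbon between nitrogen and oxygen, the tert-butyl group on the ring carbon joined to oxygen and the remaining ring carbon bearing hydrogen. Nothing has to be broken outright, yet the other bonds of the ring are redrawn. C1-O6 drops to a single bond. C3-C1 rises to a double bond. C5-N2, drawn triple on the left, is drawn double on the right. The formal charges on N2 and C3 are gone on the right as well.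

The saddle point and the minima on both sides were optimised at B3LYP-D3(BJ)/def2-SVP, and each other level discussed here is a single point on those geometries. How high does the saddle point stand above the reactant, how much energy does the step release, and how far do these two numbers differ from level to level? The setting, unless another is named: electronic energy, B3LYP-D3(BJ)/def2-SVP, the gas phase, with a barrier measured from the reactant at its lowest located minimum.

For the formation of C5-O6 the calculation arrives at a barrier of 1.0 kcal/mol in electronic energy above the reactant at its lowest located minimum at B3LYP-D3(BJ)/def2-SVP in the gas phase. The step as a whole comes to a reaction energy of -40.3 kcal/mol in electronic energy between the reactant and the product, each at its lowest located minimum at B3LYP-D3(BJ)/def2-SVP in the gas phase.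

The first of the other levels is M06-2X/6-31G(d). Its single points yield a barrier of 1.0 kcal/mol in electronic energy above the reactant at its lowest located minimum at M06-2X/6-31G(d)//B3LYP-D3(BJ)/def2-SVP in the gas phase. For the step as a whole they yield a reaction energy of -50.2 kcal/mol in electronic energy between the reactant and the product, each at its lowest located minimum at M06-2X/6-31G(d)//B3LYP-D3(BJ)/def2-SVP in the gas phase. Set against B3LYP-D3(BJ)/def2-SVP, M06-2X/6-31G(d)//B3LYP-D3(BJ)/def2-SVP moves the barrier, counted from the reactant at its lowest located minimum, by 0.0 kcal/mol: the two values count as about the same; both barriers are in electronic energy in the gas phase.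

The basis set changes next, with M06-2X/def2-TZVP. Here the calculation reaches a barrier of 1.1 kcal/mol in electronic energy above the reactant at its lowest located minimum at M06-2X/def2-TZVP//B3LYP-D3(BJ)/def2-SVP in the gas phase. The energy of the whole step stands at a reaction energy of -46.9 kcal/mol in electronic energy between the reactant and the product, each at its lowest located minimum at M06-2X/def2-TZVP//B3LYP-D3(BJ)/def2-SVP in the gas phase. Set against B3LYP-D3(BJ)/def2-SVP, M06-2X/def2-TZVP//B3LYP-D3(BJ)/def2-SVP moves the barrier, counted from the reactant at its lowest located minimum, by 0.1 kcal/mol: the two values count as about the same; both barriers are in electronic energy in the gas phase.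

Another pair of levels begins with PBE0-D3(BJ)/def2-SVP. That level returns a barrier of 1.0 kcal/mol in electronic energy above the reactant at its lowest located minimum at PBE0-D3(BJ)/def2-SVP//B3LYP-D3(BJ)/def2-SVP in the gas phase. Its value for the whole step is a reaction energy of -46.5 kcal/mol in electronic energy between the reactant and the product, each at its lowest located minimum at PBE0-D3(BJ)/def2-SVP//B3LYP-D3(BJ)/def2-SVP in the gas phase. Set against B3LYP-D3(BJ)/def2-SVP, PBE0-D3(BJ)/def2-SVP//B3LYP-D3(BJ)/def2-SVP moves the barrier, counted from the reactant at its lowest located minimum, by 0.0 kcal/mol: the two values count as about the same; both barriers are in electronic energy in the gas phase.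

Then comes PBE0-D3(BJ)/def2-TZVP, which gives a barrier of 1.0 kcal/mol in electronic energy above the reactant at its lowest located minimum at PBE0-D3(BJ)/def2-TZVP//B3LYP-D3(BJ)/def2-SVP in the gas phase. The whole step there amounts to a reaction energy of -45.9 kcal/mol in electronic energy between the reactant and the product, each at its lowest located minimum at PBE0-D3(BJ)/def2-TZVP//B3LYP-D3(BJ)/def2-SVP in the gas phase. Set against B3LYP-D3(BJ)/def2-SVP, PBE0-D3(BJ)/def2-TZVP//B3LYP-D3(BJ)/def2-SVP moves the barrier, counted from the reactant at its lowest located minimum, by 0.0 kcal/mol: the two values count as about the same; both barriers are in electronic energy in the gas phase.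

One level remains, ωB97X-D/6-311+G(d,p). On the same saddle point the calculation finds a barrier of 0.7 kcal/mol in electronic energy above the reactant at its lowest located minimum at ωB97X-D/6-311+G(d,p)//B3LYP-D3(BJ)/def2-SVP in the gas phase. Between the two minima it has a reaction energy of -46.2 kcal/mol in electronic energy between the reactant and the product, each at its lowest located minimum at ωB97X-D/6-311+G(d,p)//B3LYP-D3(BJ)/def2-SVP in the gas phase. Set against B3LYP-D3(BJ)/def2-SVP, ωB97X-D/6-311+G(d,p)//B3LYP-D3(BJ)/def2-SVP moves the barrier, counted from the reactant at its lowest located minimum, by 0.3 kcal/mol: the two values count as about the same; both barriers are in electronic energy in the gas phase.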